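`C[C:7](=[O:8])[SiH2:9]C1CC1`

The bonds at stake are Si9-O8 and Si9-C7, in the step drawn as `C[C:7](=[O:8])[SiH2:9]C1CC1>>C[C:7][O:8][SiH2:9]C1CC1`. In the reactant, C7 carries a methyl group, is double-bonded to O8 and is bonded to Si9, and Si9 bears two hydrogens and the cyclopropyl group. Si9-O8 forms and Si9-C7 breaks, and C7-O8 drops to a single bond. On the right of the arrow, C7 is bonded only to its methyl group and to O8. The cyclopropyl group keeps its three-membered ring on both sides of the arrow.

The step drawn here, read from left to right, is a 1,2-shift of silicon from carbon to oxygen in an acylsilane.

How high is the saddle point between these two structures? Is its height a single number, or does it depend on the kind of energy quoted? How does it respond to a new level of theory on the same geometries, and to a continuum medium?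

Any height needs a convention: barriers are counted from the reactant at its lowest located minimum; unless something else is named they are given in electronic energy, in the gas phase, at ωB97M-V/def2-TZVP//B3LYP-D3(BJ)/def2-SVP. On that footing, the calculation arrives at a barrier in electronic energy above the reactant at its lowest located minimum at ωB97M-V/def2-TZVP//B3LYP-D3(BJ)/def2-SVP in the gas phase that comes to 27.9 kcal/mol.

Now the kinds of energy, taken in turn from the bare electronic energy. Zero-point energy brings in a barrier in electronic energy with zero-point energy above the reactant at its lowest located minimum at ωB97M-V/def2-TZVP//B3LYP-D3(BJ)/def2-SVP in the gas phase that comes to 27.1 kcal/mol. The next kind along the line yields a barrier in enthalpy above the reactant at its lowest located minimum at ωB97M-V/def2-TZVP//B3LYP-D3(BJ)/def2-SVP in the gas phase that comes to 26.7 kcal/mol.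

The free energy of activation is the difference in Gibbs free energy between the saddle point, with motion along the reaction coordinate set aside, and the starting minimum, at a stated temperature and standard state.

The harmonic treatment at the first standard state leads to a barrier in free energy (harmonic, 1 atm) above the reactant at its lowest located minimum at ωB97M-V/def2-TZVP//B3LYP-D3(BJ)/def2-SVP in the gas phase that comes to 28.5 kcal/mol. Its counterpart at the other standard state is a barrier in free energy (harmonic, 1 M) above the reactant at its lowest located minimum at ωB97M-V/def2-TZVP//B3LYP-D3(BJ)/def2-SVP in the gas phase that comes to 28.5 kcal/mol. The treatment of low modes then enters, and the step shows a barrier in free energy (low modes after Grimme, 1 atm) above the reactant at its lowest located minimum at ωB97M-V/def2-TZVP//B3LYP-D3(BJ)/def2-SVP in the gas phase that comes to 27.9 kcal/mol. Its partner at the other standard state is a barrier in free energy (low modes after Grimme, 1 M) above the reactant at its lowest located minimum at ωB97M-V/def2-TZVP//B3LYP-D3(BJ)/def2-SVP in the gas phase that comes to 27.9 kcal/mol.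

What happens when the structures stay and the level of theory changes? On the geometries optimised at B3LYP-D3(BJ)/def2-SVP, the saddle point's and those of the minima on both sides, the barrier in electronic energy above the reactant at its lowest located minimum in the gas phase comes to 35.6 kcal/mol at B3LYP-D3(BJ)/def2-SVP, 32.3 kcal/mol at B3LYP/6-31G(d), 32.7 kcal/mol at M06-2X/6-311+G(d,p), 30.7 kcal/mol at PBE0-D3(BJ)/def2-TZVP and 27.9 kcal/mol at ωB97M-V/def2-TZVP.

Each of these levels can also be read as a shift. In electronic energy in the gas phase, the change from B3LYP-D3(BJ)/def2-SVP to B3LYP/6-31G(d)//B3LYP-D3(BJ)/def2-SVP lowers the barrier, counted from the reactant at its lowest located minimum, by 3.3 kcal/mol. Likewise, in electronic energy in the gas phase, the change from B3LYP-D3(BJ)/def2-SVP to M06-2X/6-311+G(d,p)//B3LYP-D3(BJ)/def2-SVP lowers the barrier, counted from the reactant at its lowest located minimum, by 2.9 kcal/mol. In the same way, in electronic energy in the gas phase, the change from B3LYP-D3(BJ)/def2-SVP to PBE0-D3(BJ)/def2-TZVP//B3LYP-D3(BJ)/def2-SVP lowers the barrier, counted from the reactant at its lowest located minimum, by 4.9 kcal/mol.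

What does a continuum medium do to the saddle point? For the polar nitrile solvent, going from the gas phase to a conductor-like polarizable continuum model of acetonitrile at B3LYP-D3(BJ)/def2-SVP, in electronic energy, moves the barrier, counted from the reactant at its lowest located minimum, by 0.4 kcal/mol, which counts as about the same, and going from the gas phase to the SMD (solvation model based on density) continuum model of acetonitrile at B3LYP-D3(BJ)/def2-SVP, in electronic energy, moves the barrier, counted from the reactant at its lowest located minimum, by 0.2 kcal/mol, which counts as about the same. For the aromatic solvent, going from the gas phase to a conductor-like polarizable continuum model of toluene at B3LYP-D3(BJ)/def2-SVP, in electronic energy, moves the barrier, counted from the reactant at its lowest located minimum, by 0.2 kcal/mol, which counts as about the same, and going from the gas phase to the SMD (solvation model based on density) continuum model of toluene at B3LYP-D3(BJ)/def2-SVP, in electronic energy, moves the barrier, counted from the reactant at its lowest located minimum, by 0.2 kcal/mol, which counts as about the same.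

What remains is where the step leads, which is to `C[C]O[SiH2]C1CC1`. The step shows a reaction energy in electronic energy between the minima at the two ends of the path at B3LYP-D3(BJ)/def2-SVP in the gas phase that comes to 31.6 kcal/mol. The step carries a reaction energy in electronic energy between the minima at the two ends of the path at ωB97M-V/def2-TZVP//B3LYP-D3(BJ)/def2-SVP in the gas phase that comes to 24.8 kcal/mol.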